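This case starts from two small molecules, and the structures as drawn place each group beside a reacting atom. In `CC(=O)/[CH:7]=[N+:4](/C)[O-:9]`, C7 bears an acetyl group and a hydrogen atom, and it is double-bonded to N4, which bears a methyl group and a formal positive charge; O9 is bonded to N4 and has a formal negative charge. In `O=[N+]([O-])/[CH:5]=[CH:1]/C(F)(F)F`, the double bond joins C5 and C1: C5 bears the nitro group, and C1 bears the trifluoromethyl group. Each of these two carbons also keeps one hydrogen atom. The change as drawn is `CC(=O)/[CH:7]=[N+:4](/C)[O-:9].O=[N+]([O-])/[CH:5]=[CH:1]/C(F)(F)F>>CC(=O)[C@H:7]1[N:4](C)[O:9][C@H:5]([N+](=O)[O-])[C@H:1]1C(F)(F)F`.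

As drawn, from left to right, this step is a 1,3-dipolar cycloaddition of a nitrone to an alkene.

Two bonds form, C7-C1 and O9-C5. Read off the product `CC(=O)[C@@H:7]1[C@H:1](C(F)(F)F)[C@@H:5]([N+](=O)[O-])[O:9][N:4]1C`, the ring holds five atoms, C7, N4, O9, C5 and C1. C7-N4 drops to a single bond, and C1-C5 drops to a single bond. N4 and O9 carry no formal charge in the product. The acetyl group stays on C7, the nitro group on C5 and the trifluoromethyl group on C1, and C1 stands between C7 and C5 in the ring. The transition state studied here is endo, with the nitro group as the reference group, and s-trans with respect to the carbonyl group on C7.

Energies and positions on the path belong to the calculation. In what follows, unless the sentence names something else, read every energy as electronic energy at B3LYP-D3(BJ)/def2-SVP in the gas phase and every barrier as measured from the complex of the two partners. Likewise, the bond orders are of Wiberg's kind, in the IAO basis.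

The pairs to look at are C7 with C1 and O9 with C5: at 50% of the stretch of the path in which the bonds change, the electronic energy at B3LYP-D3(BJ)/def2-SVP in the gas phase is 13.6 kcal/mol above the complex of the two partners, with C7-C1 at 2.15 Å (bond order 0.40), O9-C5 at 2.09 Å (0.32). Where on the path does the transition state lie? The transition state is reached at 53% of the stretch of the path in which the bonds change. The two forming bonds have made 40% of their change in bond order at the transition state, on average: by that measure (under 40% early, over 60% late) it is central; where it lies on the way, in per cent of the stretch, is another measure.

How high does the path go? The calculation finds a barrier that comes to 13.6 kcal/mol above the complex of the two partners, in electronic energy at B3LYP-D3(BJ)/def2-SVP in the gas phase. Beside it stands a barrier that comes to 16.4 kcal/mol above the complex of the two partners, in electronic energy at ωB97M-V/def2-TZVP//B3LYP-D3(BJ)/def2-SVP in the gas phase. The path runs in one stage.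

Then the same two bonds, C7-C1 and O9-C5, come up again: at 98% of the stretch of the path in which the bonds change, the electronic energy at B3LYP-D3(BJ)/def2-SVP in the gas phase is 11.0 kcal/mol below the complex of the two partners, with C7-C1 at 1.62 Å (bond order 0.91), O9-C5 at 1.50 Å (0.91). In the calculation, at 98% of that stretch the path is not yet at its end: the energy there lies 8.6 kcal/mol above the minimum at the product end of the path. The step has a reaction energy that comes to -19.6 kcal/mol between the minima at the two ends of the path, in electronic energy at B3LYP-D3(BJ)/def2-SVP in the gas phase.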